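The question is which bonds change in `c1(-c2ccccc2)n2c(cnn[c:2]2[O-:1])c(C)n1.[Br:7][CH2:9]C=C>>c1ccccc1-c1n2c(cnn[c:2]2[O:1][CH2:9]C=C)c(n1)C.[Br-:7]`, what the transition state looks like and how high the barrier is.

O1 carries the negative charge and sits on C2, a ring carbon bonded to two ring nitrogens. C9 is a methylene carbon that bears Br7 and stands next to the vinyl group. One bond forms, O1-C9, and one breaks, C9-Br7. Bromide appears as the anion among the products. The step is a halide displacement at carbon by an aryloxide.

The forecaster thought that the oxygen charge would spread into the ring through C2, and that this should make O1 a fairly weak nucleophile. The forecaster expected the vinyl group to help at C9, and bromide should be a good leaving group. The forecaster reasoned that an anion and a polar molecule should attract each other strongly. It reasoned that this attraction should put the saddle point below the separated reactants in electronic energy. The forecaster assumed that joining two species into one would cost free energy, and it concluded that the barrier should be the balance of these two effects. The forecaster pictured a fairly balanced transition state with a stretched C9-Br7 and a long O1-C9.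

Now the geometry. The allyl bromide has a C9-Br7 separation of 1.98 Å in the path's first minimum. The optimised saddle point shows 1.98 Å for O1-C9 and 2.57 Å for C9-Br7 in the transition state. The product has O1-C9 of length 1.46 Å at the end of the path. For the forming bond, the blind forecast of 2.02 Å for O1-C9 in the transition structure was 0.04 Å too long. The guess of 2.33 Å for C9-Br7 was 0.24 Å too short.

The charges and the Wiberg bond orders were computed with GFN2-xTB. The calculation returns a bond order of 0.33 for O1-C9 at the saddle and a bond order of 0.42 for C9-Br7, with a bond order of 1.39 for C2-O1. Which partner supplies charge? The substrate has given up charge at the saddle point, and the allyl bromide has taken up charge at the saddle point.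

Now the height of the step. Barriers start from the separated molecules, as gas-phase free energy (298 K, 1 atm, Grimme's treatment of low modes), if nothing else is said. OrbMol v2 (a neural network potential) produced geometries and energies. The step has a 19.5 kcal/mol barrier. The blind forecast of 9.0 kcal/mol for the barrier turned out 10.5 kcal/mol too low. The balance of the step comes out as an 8.8 kcal/mol reaction energy between the separated, relaxed molecules of the two sides. The barrier is that of a single starting conformer. The potential aims to copy ωB97M-V in def2-TZVPD. The uphill reaction energy belongs to the gas phase, where nothing solvates the small halide ion; in a polar solvent such an alkylation as a rule runs downhill.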